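`C[c:2]1[n:8][n:6][cH:3][n:1][n:10]1.[CH2:4]=[CH2:7]>>C[C@@:2]12[N:8]=[N:6][C@@H:3]([N:1]=[N:10]1)[CH2:7][CH2:4]2`

`C[c:2]1[n:8][n:6][cH:3][n:1][n:10]1.COC(=O)O[CH:4]=[CH2:7]>>COC(=O)O[C@@H:4]1[C@@:2]2(C)[N:8]=[N:6][C@H:3]([N:1]=[N:10]2)[CH2:7]1`

The two reactions shown share their class: either one, taken from left to right as drawn, is a Diels-Alder reaction of an azine with an alkene or allene.

Both reactions start from the same six-membered ring of four nitrogens and two carbons, in which C2 carries a methyl group and C3 a hydrogen. On the left-hand side of the hydrogen member this ring stands beside ethene, and on the left-hand side of the methoxycarbonyloxy member it stands beside an alkene with a methoxycarbonyloxy group on C4. The right-hand side of each member is one bicyclic molecule, with C2 and C3 as bridgeheads, joined by three bridges: N8-N6, N10-N1 and C4-C7. The right-hand side has two bonds that the left-hand side lacks: C2-C4 and C3-C7. No bond is lost outright. C4-C7 drops to a single bond, while N8-N6 and N10-N1 each rise to a double bond. C2-N8, C2-N10, N6-C3 and N1-C3 each drop to a single bond. The group that is changed is the one on C4: a hydrogen in the hydrogen member, and a methoxycarbonyloxy group, joined through its oxygen, in the methoxycarbonyloxy member. On the left-hand side it sits on the alkene carbon C4. On the right-hand side it sits on that same atom, now a ring carbon bonded to C2 and C7.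

The same structures, optimised at B3LYP-D3(BJ)/def2-SVP, are used for both kinds of energy, and the harmonic frequencies come from that level; a reaction energy is, for both members, the difference between the separate, relaxed molecules of the two sides, left-hand side subtracted from right-hand side; neither the level nor the medium changes: each number is a reaction energy at B3LYP-D3(BJ)/def2-SVP in the gas phase; two reaction energies within 1.0 kcal/mol of each other are too close to call; otherwise the more negative one is named as the lower; in the zero-point-corrected energy each molecule's electronic energy is raised by the zero-point energy of its harmonic vibrations.

Taken in electronic energy, the reaction energy is -24.9 kcal/mol in the hydrogen member's case and -21.2 kcal/mol in the methoxycarbonyloxy member's: the hydrogen member is lower in reaction energy by 3.7 kcal/mol.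

For the reaction energy in the zero-point-corrected energy the calculation returns -19.6 kcal/mol for the hydrogen member and -16.7 kcal/mol for the methoxycarbonyloxy member; the hydrogen member's reaction energy is the lower of the two, by 2.9 kcal/mol.

The difference, the methoxycarbonyloxy member's reaction energy less the hydrogen member's, is itself a reaction energy: that of a formal exchange, the methoxycarbonyloxy member's reaction run forwards and the hydrogen member's run backwards.

On going from electronic energy to the zero-point-corrected energy the reaction energy of the hydrogen member shifts by +5.3 kcal/mol, the one of the methoxycarbonyloxy member by +4.5 kcal/mol: the difference goes from +3.7 kcal/mol to +2.9 kcal/mol, a change of 0.8 kcal/mol.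

The count for this class covers 319 pairs built from 277 reactions: the median shift of a reaction energy is 4.3 kcal/mol in size, the median change of a difference 0.3 kcal/mol; eight in ten differences change by 0.6 kcal/mol or less; a lower member can be named in electronic energy in 233 pairs: in the zero-point-corrected energy the same member is lower in 214, the other in none, and the call is too close in 19; the pairs counted for the class include this pair.

If a pair is a new one of this class, take the difference as it stands in electronic energy and use that value in the zero-point-corrected energy: eight pairs out of ten stay within 0.6 kcal/mol; in 214 of the 233 ranked pairs the lower member stays the same; a difference changes by 0.3 kcal/mol in the median, a reaction energy on its own shifts by 4.3 kcal/mol: at least twice as much; whether the harmonic treatment is right in itself, these counts do not say.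

Held against that rule, this pair's difference changes by 0.8 kcal/mol, outside the rule's 0.6 kcal/mol; the ranking is the same both times: the hydrogen member lies lower in electronic energy and in the zero-point-corrected energy.

How often such an estimate holds was counted on some computed cases of the class; for further cases it may hold less often.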